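Start at the reacting atoms of `COC(=O)c1ccc([S@@:6](=[O:7])[S:3][CH3:8])cc1>>COC(=O)c1ccc([S:6][OH:7])cc1.[S:3]=[CH2:8]`: S6 carries the aryl ring, which has a methyl ester on the ring carbon opposite S6, and S6 also holds O7 by a double bond and S3 by a single bond. As drawn, from left to right, this step is a syn elimination of a thiosulfinate over five centres, giving a thiocarbonyl compound and a sulfenic acid.

Left side: one molecule, the thiosulfinate, with S6 drawn as a stereocentre of defined configuration. O7 is terminal there, bonded to S6 alone. S3 is a two-connected sulfur between S6 and C8, and C8 is a methyl carbon, with H8 as one of its three hydrogens and no carbon attached.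

Right side: two molecules. One is the sulfenic acid `COC(=O)c1ccc([S:6][OH:7])cc1`, where S6 sits between the aryl carbon and O7, carries no stereo mark, and O7 ends in H8. The other is the thiocarbonyl compound `[CH2:8]=[S:3]`, made of S3, C8 and the two unnamed hydrogens.

New on the product side: H8-O7. Note that H8 passes from C8 to O7, and H8-C8 breaks. S3-S6 breaks too. C8-S3 rises to a double bond. The sulfur-oxygen bond at S6 is drawn double on the left and single on the right.

The comparison is of electronic energies in the gas phase; by reaction energy is meant the difference between the separate, relaxed molecules of the two sides; both levels are run on one set of geometries, from B3LYP-D3(BJ)/def2-SVP. This step's reaction energy is 23.8 kcal/mol at M06-2X/def2-TZVP and 25.4 kcal/mol at ωB97M-V/def2-TZVP: the reaction energy shifts by +1.6 kcal/mol. In this class, with 83 steps counted, the median shift is +1.5 kcal/mol, with eight of ten between +0.9 kcal/mol and +2.0 kcal/mol; this step, one of those counted, lies inside that span. With a further step of this class in hand, the estimate of the reaction energy at ωB97M-V/def2-TZVP is the value at M06-2X/def2-TZVP plus 1.5 kcal/mol, give or take 0.6 kcal/mol, that span's farthest reach from its median; it is the shift's spread that the margin measures: how near either level comes to the true value is another matter. Worked on this step, 23.8 kcal/mol plus 1.5 kcal/mol makes 25.3 kcal/mol, against 25.4 kcal/mol at ωB97M-V/def2-TZVP; the two values lie 0.1 kcal/mol apart, inside the margin.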